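`CC(=O)[N-:6][N+:8](C)=[CH2:9].FC[C:1]#[CH:7]`

Two bonds have to be made, C9-C7 and N6-C1, and the drawing shows none broken outright: `CC(=O)[N-:6][N+:8](C)=[CH2:9].FC[C:1]#[CH:7]>>CC(=O)[N:6]1[N:8](C)[CH2:9][CH:7]=[C:1]1CF`. Take nothing in that line on trust; go through it atom by atom. On the left stands `[CH2:9]=[N+:8](C)[N-:6]C(C)=O`. C9 is a methylene end, doubly bonded to N8, and N8 also carries a methyl group. N6 sits next to N8 and bears the acetyl group. The drawing puts a plus sign on N8 and a minus sign on N6.

The other partner is `[CH:7]#[C:1]CF`. C7 is the terminal carbon with its hydrogen, and C1 carries the fluoromethyl group. The drawing fixes which carbon goes where: C7 is joined to C9, and C1 is joined to N6.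

C9-N8 drops to a single bond. C7-C1 is drawn triple on the left and double on the right. The drawn result is `CC(=O)N1C(CF)=CCN1C`, which holds a five-membered ring.

The step drawn here, read from left to right, is a 1,3-dipolar cycloaddition of an azomethine imine to an alkyne.

A drawing gives neither a height nor a sequence, so both have to be asked of the calculation. Two conventions come first.

The setting, unless another is named: electronic energy, B3LYP-D3(BJ)/def2-SVP, the gas phase, with a barrier measured from the complex of the two partners. Bond orders are Wiberg bond orders in the IAO basis and charges are IAO charges.

Where on the path does the transition state lie? The transition state comes at 25% of the stretch of the path in which the bonds change.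

How high does it stand? The climb comes out as a barrier of 11.1 kcal/mol above the complex of the two partners, in electronic energy at B3LYP-D3(BJ)/def2-SVP in the gas phase. Beside it stands a barrier of 14.0 kcal/mol above the complex of the two partners, in electronic energy at ωB97M-V/def2-TZVP//B3LYP-D3(BJ)/def2-SVP in the gas phase.

Now for the atoms themselves: how close have C9 and C7 come at that point, and how close N6 and C1? Once 25% of the stretch of the path in which the bonds change lies behind, the electronic energy at B3LYP-D3(BJ)/def2-SVP in the gas phase has come to 11.1 kcal/mol above the complex of the two partners; C9-C7 measures 2.12 Å (bond order 0.36), N6-C1 measures 2.48 Å (0.19).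

And how far have the two forming bonds come in bond order at the transition state? At the transition state the two forming bonds stand, on average, at 26% of their change in bond order; under 40% counts as early and over 60% as late, so it is early; the per cent of the stretch measures something else, the place on the way.

Do C9-C7 and N6-C1 change together, or one after the other? Along the path N6-C1 lags behind C9-C7.

By how much of the stretch does each of them reach the middle of its change? C9-C7 has made half of its change by 32% of the stretch of the path in which the bonds change, and N6-C1 has made half of its change by 53% of that stretch.

What do C9-C7 and N6-C1 look like near the far side of that stretch? Once 98% of the stretch of the path in which the bonds change lies behind, the electronic energy at B3LYP-D3(BJ)/def2-SVP in the gas phase has come to 42.8 kcal/mol below the complex of the two partners; C9-C7 measures 1.53 Å (bond order 1.00), N6-C1 measures 1.47 Å (0.96).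

At 98% of that stretch the path is not yet at its end: the energy there lies 11.1 kcal/mol above the minimum at the product end of the path. The calculation gives a reaction energy of -53.9 kcal/mol between the minima at the two ends of the path, in electronic energy at B3LYP-D3(BJ)/def2-SVP in the gas phase.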